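Which bonds have to be made, and which have to lose bond order, in `C[CH:1]=[C:5]=O.O=[C:2]=[CH:3]Cl>>C[C@H:1]1[C:5](=O)[C@H:3](Cl)[C:2]1=O`?

The step drawn here, read from left to right, is a [2+2] cycloaddition of two ketenes to a cyclobutane-1,3-dione.

Two new bonds have to be made: C1-C2 forms and C5-C3 forms. Nothing is broken outright. Each of the other two changes stays between atoms that were already joined: C1-C5 drops to a single bond and C3-C2 drops to a single bond.

What does each molecule bring to these bonds? The methyl-bearing ketene is `C[CH:1]=[C:5]=O`. Its C5 is the central carbon, doubly bonded to oxygen on one side and to C1 on the other. C1 is the end carbon and carries a methyl group and a hydrogen. The chlorine-bearing ketene is `O=[C:2]=[CH:3]Cl`, and it is built the same way. Its C2 is the central carbon, doubly bonded to oxygen and to C3, and C3 is the end carbon, with a chlorine and a hydrogen.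

Which atom meets which? Each new bond joins the end carbon of one ketene to the central carbon of the other. C1 of the methyl-bearing ketene goes to C2, and C3 of the chlorine-bearing ketene goes to C5.

What is new in the product, `C[C@H:1]1[C:5](=O)[C@H:3](Cl)[C:2]1=O`? It has a four-membered ring, running C1, C5, C3, C2 and back to C1. The two carbon-oxygen double bonds remain, now as ring ketones at C5 and C2. The structure as drawn specifies a configuration at C1 and at C3.

Counted from the separated molecules: electronic energies, gas phase, geometries from B3LYP-D3(BJ)/def2-SVP throughout. This step's barrier reads 11.7 kcal/mol at M06-2X/def2-TZVP and 11.4 kcal/mol at ωB97M-V/def2-TZVP, a move by -0.3 kcal/mol. For that change the class's median is -0.4 kcal/mol over 99 steps computed alike; eight of ten lie between -1.3 kcal/mol and +0.2 kcal/mol; this step lies inside that span. A small median move, -0.4 kcal/mol: what counts on a next step of this class computed alike is the allowance, 0.9 kcal/mol around the barrier at M06-2X/def2-TZVP with the median added: it held in eight of ten or more of these steps. For this step the sum is 11.3 kcal/mol and the barrier at ωB97M-V/def2-TZVP 11.4 kcal/mol: 0.1 kcal/mol apart, within the allowance; without the median added the miss is 0.3 kcal/mol; this step is itself among the 99 steps counted.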